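Bonds to make and break, read off `O=[N+]([O-])c1cccc(/[C:9]([CH:4]=[CH2:6])=[CH:3]/[CH:8]=[C:2]=O)c1>>O=[N+]([O-])c1cccc([C:9]2=[CH:4][CH2:6][C:2](=O)[CH:8]=[CH:3]2)c1`: C2-C6 has to be made, and five other bonds between the labelled atoms change order, with none broken outright.

As drawn, from left to right, this step is a six-electron ring closure of a dienylketene to a cyclohexa-2,4-dienone.

The reactant is a ketene carrying a dienyl chain. C2 is the ketene carbon, double-bonded to its oxygen and to C8. C8 bears one hydrogen and is singly bonded to C3, and C3, also with one hydrogen, is double-bonded to C9. C9 is the substituted carbon of the chain. It carries the aryl group, a phenyl ring with a nitro group meta to the point of attachment, and a vinyl group made up of C4 and C6. C4 bears one hydrogen, and C6 is the terminal methylene carbon. As drawn, C4 and C8 stand on the same side of the C3-C9 double bond, and the aryl group stands opposite C8. The open chain runs over six carbons, C2, C8, C3, C9, C4 and C6, with C2 and C6 as its two ends. The nitro group and the aryl ring carry none of the bonds that change.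

C2-C6 forms and closes those six carbons into a six-membered ring. C2-C8 drops to a single bond, C3-C9 drops to a single bond, and C4-C6 drops to a single bond. C8-C3 rises to a double bond, and C9-C4 rises to a double bond. In the product, C2 is a ring ketone carbon, C6 is a ring methylene, and the aryl group remains on C9.

Both barriers are electronic energies in the gas phase, counted from the minimum at the reactant end of the path, on geometries from B3LYP-D3(BJ)/def2-SVP. At B3LYP-D3(BJ)/def2-SVP this step's barrier is 7.0 kcal/mol, at B3LYP-D3(BJ)/def2-TZVP 8.0 kcal/mol: a move by +1.0 kcal/mol. In its class, 44 steps computed alike, the same change comes to +1.0 kcal/mol in the median and to between +0.9 kcal/mol and +1.2 kcal/mol in eight of ten: this step lies inside that span. A next step of this class computed alike: its barrier at B3LYP-D3(BJ)/def2-SVP plus the class's median, give or take 0.2 kcal/mol, is what to expect at B3LYP-D3(BJ)/def2-TZVP: it held in eight of ten or more of these steps. For this step the sum is 8.0 kcal/mol and the barrier at B3LYP-D3(BJ)/def2-TZVP 8.0 kcal/mol: 0.0 kcal/mol apart, within the allowance.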